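`C1C[N+:7]([O-:3])=[CH:5]C1.C/[CH:2]=[CH:9]/C>>C[C@@H:2]1[C@H:5]2CCC[N:7]2[O:3][C@H:9]1C`

`C1C[N+:7]([O-:3])=[CH:5]C1.C/[CH:9]=[CH:2]/C=O>>C[C@H:9]1[O:3][N:7]2CCC[C@H:5]2[C@@H:2]1C=O`

As drawn, from left to right, either reaction is a 1,3-dipolar cycloaddition of a nitrone to an alkene.

The nitrone stays the same in both reactions: a five-membered ring of four carbons and N7, with C5 as the ring carbon doubly bonded to N7 and with O3 sitting on N7. N7 carries the formal plus charge and O3 the formal minus charge. The other three ring atoms are plain methylene carbons and take no part in the bond changes. The alkene also has a common core: a double bond C2-C9, with a methyl group on C9 and the two substituents drawn trans. The one change is the group on C2. The methyl member has a methyl group there, and the formyl member has a formyl group there. Either way, the group sits directly on a reacting atom. C5-C2 forms and O3-C9 forms. C5-N7 drops to a single bond, and C2-C9 drops to a single bond. No bond is drawn as breaking. The new ring runs through O3, C9, C2, C5 and N7, and it shares C5-N7 with the old ring. Each product is therefore a neutral pair of fused five-membered rings, with a methyl group on C9 and the changed group still on C2.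

Which barrier is the lower is said only for gaps over 1.0 kcal/mol; a barrier means, for both members, the height above the separated molecules; the level B3LYP-D3(BJ)/def2-SVP and the gas phase apply to every barrier here; no structure is optimised anew for the other kind of energy: geometries and harmonic frequencies are those of B3LYP-D3(BJ)/def2-SVP; a free energy here means 298.15 K and an ideal gas at 1 atm for every molecule; two freely moving molecules have become one body at the saddle point, which trades translation and rotation for vibration, and the free energy counts this trade where the electronic energy does not. Where a member can go endo or exo, its exo transition state is the one taken; the endo paths are not compared here.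

For the methyl member the barrier in electronic energy is 10.7 kcal/mol, for the formyl member it is 3.8 kcal/mol: the two lie 6.9 kcal/mol apart, and the formyl member has the lower barrier.

In free energy one finds a barrier of 25.0 kcal/mol for the methyl member and of 18.8 kcal/mol for the formyl member: the two lie 6.2 kcal/mol apart, and the formyl member has the lower barrier.

Going from electronic energy to free energy, the barrier of the methyl member moves by +14.3 kcal/mol, that of the formyl member by +15.0 kcal/mol; the gap, the formyl member's barrier less the methyl member's, goes from -6.9 kcal/mol to -6.2 kcal/mol: a move of 0.7 kcal/mol.

Among 211 counted pairs that 286 reactions of the class form, the sizes of the moves have these medians: 14.6 kcal/mol for a barrier, 0.5 kcal/mol for a gap; for eight of ten gaps the move is 0.8 kcal/mol or less; where the gap is called in electronic energy, in 136 pairs, the order holds in free energy in 116, turns in none and is too close to call in 20; this pair is one of those counted.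

Should a further pair of this class come up, the gap in electronic energy carries over to free energy as it is, within 0.8 kcal/mol in eight cases of ten; a single barrier is another matter: its median move, 14.6 kcal/mol, is at least twice the gap's, 0.5 kcal/mol; these numbers are on the change of the kind of energy alone, not on how true the harmonic treatment is.

Worked on this pair: a move of 0.7 kcal/mol, within the allowance of 0.8 kcal/mol; the formyl member has the lower barrier in electronic energy and in free energy alike: the order holds.

How often such an estimate holds was counted on some computed cases of the class; for further cases it may hold less often.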